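`[Cl:9][C:3][Cl:5].COC(OC)[C:4]#[C:1]C(F)(F)F`

Two bonds have to be made, C3-C4 and C3-C1, and none has to be broken outright, as this drawing has it: `[Cl:9][C:3][Cl:5].COC(OC)[C:4]#[C:1]C(F)(F)F>>COC(OC)[C:4]1=[C:1](C(F)(F)F)[C@:3]1([Cl:9])[Cl:5]`. As drawn, from left to right, this step is an addition of a singlet carbene to an alkyne (a cyclopropene forms). The left side holds two molecules. One is dichlorocarbene, `[Cl:9][C:3][Cl:5]`, a carbon C3 that carries two chlorine atoms, Cl9 and Cl5, and has no other neighbour. The other is `COC([C:4]#[C:1]C(F)(F)F)OC`, an alkyne whose triple bond runs between C4 and C1. At C1 sits a trifluoromethyl group. At C4 sits an acetal carbon bearing one hydrogen and two methoxy groups. The right side holds one molecule, `COC(OC)[C:4]1=[C:1](C(F)(F)F)[C:3]1([Cl:9])[Cl:5]`, with a three-membered ring of C1, C3 and C4. In that ring C3 has four neighbours: Cl9, Cl5, C4 and C1. C4 has three neighbours: C1, C3 and the acetal carbon. C1 has three as well: C4, C3 and the carbon of the trifluoromethyl group. C4-C1, a triple bond on the left, is a double bond in the ring. The drawing has one product and no by-product: every atom on the left reappears on the right. Each reaction energy is taken between the separate, relaxed molecules of the two sides; all energies are electronic energies in the gas phase; one set of geometries, optimised at B3LYP-D3(BJ)/def2-SVP, serves both levels. At M06-2X/def2-TZVP this step's reaction energy is -69.4 kcal/mol; at ωB97M-V/def2-TZVP it is -67.6 kcal/mol; the shift is +1.8 kcal/mol. Over 239 counted steps of this class, shifts run from +1.9 kcal/mol to +3.4 kcal/mol in eight cases of ten, with a median of +2.7 kcal/mol; this step is among those counted and lies under that span. For a further step of this class, the reaction energy at ωB97M-V/def2-TZVP is estimated as the one at M06-2X/def2-TZVP plus 2.7 kcal/mol, give or take 0.8 kcal/mol, that span's farthest reach from its median; the margin is on the shift between the two levels alone, not on how accurate either level is. On this step: -69.4 kcal/mol plus 2.7 kcal/mol gives -66.7 kcal/mol; the value computed at ωB97M-V/def2-TZVP is -67.6 kcal/mol, a gap of 0.9 kcal/mol, outside the margin.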